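On seeing `COC[NH2+:8][BH3-:1].COC(OC)[CH:3]=[O:7]>>COC[NH:8][BH2:1].COC(OC)[CH2:3][OH:7]` the forecaster pictured one cyclic motion of two hydrogens. As drawn, from left to right, this step is a transfer of two hydrogens from an amine borane to a carbonyl group. Partner A is `[BH3-:1][NH2+:8]COC`, which bears H1, B1, H8 and N8, and partner B is `COC([CH:3]=[O:7])OC`, which bears C3 and O7.

I read the drawing next and commit to what it shows. H1 sits on B1. H8 sits on N8. B1 and N8 are bonded to each other, and N8 carries a methoxymethyl group. In partner B, C3 is double-bonded to O7, and C3 is joined to a carbon with two methoxy groups. So the bookkeeping is plain: H1-C3 and H8-O7 form, B1-H1 and H8-N8 break, and C3-O7 drops to a single bond.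

That is my map. Now the forecast, and I start with the height of the climb. The forecaster reasoned that the two methoxy oxygens should pull electron density away and make C3 a better acceptor for the incoming hydride. It reasoned that the methoxymethyl group should make H8 slightly more acidic. The forecaster thought that the cyclic arrangement should let both hydrogens move without charge separation. The forecaster concluded that the barrier should sit well below those of uncatalysed hydride transfers to unactivated carbonyls.

Then the lengths. The forecaster argued that the hydride should lead and the proton should lag. It reasoned that the boron-hydrogen bond should be the weaker one, and mistook it for the more polarized one, which in an amine borane is the nitrogen-hydrogen bond. It assumed that the nitrogen-hydrogen bond should be strong. The forecaster expected H8 to be displaced only slightly from N8 at the transition state, and it expected the forming bond to O7 to be still long. The forecaster judged the transition state to be central.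

The structures can take me no further. I turn to the calculation and settle the energy. I fix the terms of the energies: here the level is ωB97M-V/def2-TZVP//B3LYP-D3(BJ)/def2-SVP in the gas phase, energies are told in electronic energy and a barrier is measured from the complex of the two partners, save where something else is named. The calculation gives an 11.1 kcal/mol barrier above the complex of the two partners, in electronic energy at ωB97M-V/def2-TZVP//B3LYP-D3(BJ)/def2-SVP in the gas phase. The blind forecast of 17.0 kcal/mol for the barrier in electronic energy above the complex of the two partners at ωB97M-V/def2-TZVP//B3LYP-D3(BJ)/def2-SVP in the gas phase lies 5.9 kcal/mol over the calculated value. I note that and keep going along the path. Next comes a -23.3 kcal/mol reaction energy between the minima at the two ends of the path, in electronic energy at ωB97M-V/def2-TZVP//B3LYP-D3(BJ)/def2-SVP in the gas phase.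

What does each partner pay at the saddle point? For partner A the price is 18.1 kcal/mol of electronic energy to distort partner A into its transition-state shape at B3LYP-D3(BJ)/def2-SVP in the gas phase. For partner B the price is 12.9 kcal/mol of electronic energy to distort partner B into its transition-state shape at B3LYP-D3(BJ)/def2-SVP in the gas phase. Between the two stands an electronic interaction energy of -36.6 kcal/mol between the two distorted partners at the transition state at B3LYP-D3(BJ)/def2-SVP in the gas phase. On the frontier orbitals, the gap from the HOMO of partner A to the LUMO of partner B at B3LYP-D3(BJ)/def2-SVP, 6.1 eV, is smaller than the gap from the HOMO of partner B to the LUMO of partner A at B3LYP-D3(BJ)/def2-SVP, 7.6 eV.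

Now the geometry, one hydrogen at a time. I take H8 and its bond to nitrogen. The path starts with H8-N8 at 1.03 Å at the reactant end of the path. The optimised saddle point has H8-N8 at 1.12 Å at the transition state. The forecast of 1.18 Å for H8-N8 is 0.06 Å longer than the calculated value and counts as a hit.

The oxygen side of H8 is my next stop. The path ends with H8-O7 at 0.97 Å at the product end of the path. The saddle point has H8-O7 at 1.42 Å at the transition state. The forecast of 1.45 Å for H8-O7 is 0.03 Å longer than the calculated value and counts as a hit.

That leaves H1. The path starts with B1-H1 at 1.23 Å at the reactant end of the path, and the saddle point has B1-H1 at 1.36 Å at the transition state. On the carbon side, the saddle point has H1-C3 at 1.42 Å, and the path ends with H1-C3 at 1.11 Å at the product end of the path.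

Lengths alone will not finish the job. I need one convention before charges and bond orders: the charges are IAO charges and the bond orders are of Wiberg's kind, in the IAO basis, at B3LYP-D3(BJ)/def2-SVP. O7 carries -0.36 e on O7 at the reactant end of the path and then -0.53 e on O7 at the transition state. B1 carries -0.36 e on B1 at the reactant end of the path and then -0.19 e on B1 at the transition state.

I compare the bonds in pairs. The bond order of B1-H1 at the transition state, 0.54, is smaller than that of H8-N8, 0.63. The bond order of H1-C3 at the transition state, 0.39, is larger than that of H8-O7, 0.25.

Now the share of each change that has happened at the saddle point. H8-N8 stands at 24% of its change in bond order at the transition state, and H8-O7 stands at 30% of its change in bond order. H1-C3 stands at 42% of its change in bond order, and B1-H1 stands at 45% of its change in bond order. At the transition state, B1-H1 and H1-C3 are about equally far along. B1-H1 is further along than H8-N8 at the transition state. H1-C3 is further along than H8-N8 at the transition state. On average the four forming and breaking bonds stand at 35% of their change in bond order at the transition state. The blind forecast that the transition state would be central does not hold: this is an early transition state.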